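What happens to the atoms when this nitrile ylide meets this alkyne, and what barrier does the step have?

Start with what is drawn on and next to the reacting atoms: `[CH:3]#[N+:1][CH2-:8].COc1ccc([C:6]#[CH:7])cc1>>COc1ccc([C:6]2=[CH:7][CH2:8][N:1]=[CH:3]2)cc1`. The step drawn here, read from left to right, is a 1,3-dipolar cycloaddition of a nitrile ylide to an alkyne.

In the ylide, C3 carries one hydrogen and a triple bond to N1, and N1 carries a formal positive charge. C8 is a methylene end with a formal negative charge, singly bonded to N1. In the alkyne, C7 is the terminal carbon and carries one hydrogen. C6 carries the aryl group, a benzene ring with a methoxy group para to C6. Two bonds form: C3-C6 joins the hydrogen-bearing ylide end to the aryl-bearing alkyne carbon, and C8-C7 joins the methylene end to the terminal alkyne carbon. C6-C7, a triple bond in the alkyne, is a double bond in the product. N1 and C3 are doubly bonded there, and the product carries no formal charge. The atoms C3, N1, C8, C7 and C6 make up a five-membered ring.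

As its zero a barrier has the separated molecules; no structure was relaxed in a solvent model: each such model acts on the gas-phase geometries as they are; every barrier here is an electronic energy at B3LYP-D3(BJ)/def2-SVP. In the gas phase this step's barrier is 8.0 kcal/mol; in a conductor-like polarizable continuum model of toluene it is 9.0 kcal/mol; that makes a shift of +1.0 kcal/mol. In the class as counted, 305 steps, the median of the shifts is +1.0 kcal/mol, and +0.6 kcal/mol to +1.4 kcal/mol is the span of eight in ten; this step, itself counted, lies within that span. If a further step of this class is in question, the barrier in the gas phase plus 1.0 kcal/mol serves as the estimate of the one in the conductor-like model of toluene; that estimate has a margin of 0.4 kcal/mol, the span's greatest distance from the median; such a margin leaves the continuum model's own error aside. For the step at hand, 8.0 kcal/mol plus 1.0 kcal/mol gives 9.0 kcal/mol, the very value computed in the conductor-like model of toluene, to the tenth; without the 1.0 kcal/mol of the rule the gap is 1.0 kcal/mol.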